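`C[B:8](C)[C@H:3]1[CH:2]=[CH:4][CH:9]=[C:7]1Br>>C[B:8](C)[C@@H:2]1[CH:3]=[C:7](Br)[CH:9]=[CH:4]1`

`C[B:8](C)[C@H:3]1[CH:2]=[CH:4][CH:9]=[C:7]1c1c(F)c(F)c(F)c(F)c1F>>C[B:8](C)[C@@H:2]1[CH:3]=[C:7](c2c(F)c(F)c(F)c(F)c2F)[CH:9]=[CH:4]1`

As drawn, from left to right, either reaction is a [1,5]-sigmatropic shift of a boryl group around a cyclopentadiene ring.

The two reactants differ at one position: C7 bears a bromine atom in the bromo member and, in the pentafluorophenyl member, a pentafluorophenyl group, a benzene ring that carries five fluorine atoms and is joined to C7 through its sixth carbon. Each reactant is a five-membered carbon ring with two double bonds. The ring atoms run C3, C2, C4, C9, C7 and back to C3. C3 is the saturated ring carbon; it carries one hydrogen and a dimethylboryl group with boron atom B8, and the double bonds are C2-C4 and C9-C7. In both reactions the boron passes from C3 to C2: the B8-C2 bond forms and the B8-C3 bond breaks. The double bonds shift in the same step: C3-C7 rises to a double bond, C4-C9 rises to a double bond, C2-C4 drops to a single bond and C9-C7 drops to a single bond. The varied group sits on C7, an atom that makes and breaks no bond to boron and is directly bonded to C3, the carbon that gives up the boron. Each product carries the boron on C2, which is now the saturated ring carbon with one hydrogen; C7 keeps its group, and C3 stands between C7 and C2.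

Both media use one set of geometries, optimised in the gas phase; which barrier is the lower is said only for gaps over 1.0 kcal/mol; all barriers here are electronic energies from one level, B3LYP-D3(BJ)/def2-SVP; either member's barrier starts from the reactant at its lowest located minimum. In the gas phase the calculation gives 4.7 kcal/mol for the bromo member and 6.4 kcal/mol for the pentafluorophenyl member: the bromo member has the lower barrier, by 1.7 kcal/mol. For the bromo member the barrier in a conductor-like polarizable continuum model of acetonitrile is 4.8 kcal/mol, for the pentafluorophenyl member it is 6.2 kcal/mol: the two lie 1.4 kcal/mol apart, and the bromo member has the lower barrier. Going from the gas phase to the conductor-like model of acetonitrile, the barrier of the bromo member moves by +0.1 kcal/mol, that of the pentafluorophenyl member by -0.2 kcal/mol: the gap (the pentafluorophenyl member's barrier less the bromo member's) goes from +1.7 kcal/mol to +1.4 kcal/mol and so moves by 0.3 kcal/mol. Over 71 counted pairs, made of 53 reactions of this class, a single barrier moves by a median of 0.1 kcal/mol, the gap of a pair by a median of 0.2 kcal/mol, signs left aside; eight of ten gaps stay within 0.9 kcal/mol; the order that is called in the gas phase, in 45 pairs, stands in the conductor-like model of acetonitrile in 30, is turned round in none and is too close to call in 15; the count takes in this pair too. Should a further pair of this class come up, the gap in the gas phase stands for the gap in the conductor-like model of acetonitrile, give or take 0.9 kcal/mol in eight cases of ten; a barrier's own median move, 0.1 kcal/mol, does not exceed a gap's 0.2 kcal/mol; these numbers are on the change of medium alone, not on how true the continuum model is. Here the gap moves by 0.3 kcal/mol, which is within the allowance of 0.9 kcal/mol; the pair's order holds: the bromo member has the lower barrier in the gas phase and in the conductor-like model of acetonitrile.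

How often such an estimate holds was counted on some computed cases of the class; for further cases it may hold less often.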